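On seeing `N[CH:9]([CH2:5][OH:6])[NH:8]O` set beside `N[CH:9]([OH:6])[CH2:5][NH:8]O`, the forecaster pictured two heteroatom substituents trading places across the bond between C5 and C9. As drawn, the hydroxyl oxygen O6 sits on C5 and the hydroxylamino nitrogen N8 sits on C9, which also carries an amino group. In the product O6 is on C9 and N8 is on C5. The labelled reaction is `N[CH:9]([NH:8]O)[CH2:5][OH:6]>>N[CH:9]([OH:6])[CH2:5][NH:8]O`. C5-N8 forms and C9-O6 forms, while C5-O6 breaks and C9-N8 breaks, and the reacting atoms make a ring of four atoms at the transition state.

The forecaster reasoned that an exchange through so small a ring should be costly, since both carbons would have to be partly bonded to two heteroatoms at once. It thought that poor orbital overlap in the ring would add to the cost. Against this, the forecaster argued that the amino group on C9 could feed lone-pair density into that carbon as its bond to N8 stretched. The C5 end, in the forecaster's view, would have no such help. From these two considerations the forecaster concluded that the barrier would be set by the ring and eased by the amino group. The forecaster judged the two isomers to be close in energy, and it inferred that the transition state should lie midway between them. For the two forming bonds it expected lengths of like size, with the bond to nitrogen the longer of the pair.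

The geometry of the saddle point comes before any energy. The optimised structure has a single imaginary frequency of 807i cm-1, and the path has a single stage. For the new bond to nitrogen the calculation finds C5-N8 at 2.06 Å at the transition state. The forecast of 2.05 Å for C5-N8 was 0.01 Å too short, which counts as a hit. The new bond to oxygen stands with C9-O6 at 2.15 Å. On this second distance, the forecast of 2.00 Å for C9-O6 was 0.15 Å too short, which counts as a hit. The guess that the bond to nitrogen would be the longer of the pair, however, does not hold. The two breaking bonds are found with C5-O6 at 1.89 Å and C9-N8 at 2.26 Å.

How far each bond has come is a matter of bond orders, and here the charges are IAO charges and the bond orders are of Wiberg's kind, in the IAO basis, at B3LYP-D3(BJ)/def2-SVP. At the C9 end, C9-N8 has covered 83% of the way to its product bond order at the transition state, and C9-O6 has covered 21% of the way to its product bond order. At the C5 end, C5-O6 has covered 60% of the way to its product bond order, and C5-N8 has covered 39% of the way to its product bond order. Over the whole ring, the four forming and breaking bonds have made 51% of their change in bond order on average, and the computed structure carries a synchronicity of 0.72 at the transition state. As to the place of the saddle point on the path, the blind forecast that the transition state would be central holds: this is a central transition state.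

The energies remain. By way of convention, what follows is electronic energy at M06-2X/def2-TZVP on geometries from B3LYP-D3(BJ)/def2-SVP in the gas phase wherever nothing else is named, with each barrier counted from the minimum at the reactant end of the path. Between the two isomers the calculation gives a reaction energy of -1.0 kcal/mol in electronic energy between the minima at the two ends of the path at M06-2X/def2-TZVP//B3LYP-D3(BJ)/def2-SVP in the gas phase. The climb to the four-membered saddle point comes out as a barrier of 97.3 kcal/mol in electronic energy above the minimum at the reactant end of the path at M06-2X/def2-TZVP//B3LYP-D3(BJ)/def2-SVP in the gas phase. The blind forecast of 52.0 kcal/mol for the barrier in electronic energy above the minimum at the reactant end of the path at M06-2X/def2-TZVP//B3LYP-D3(BJ)/def2-SVP in the gas phase was 45.3 kcal/mol too low.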